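`CC(=O)[C:9]1=[CH:3][CH2:8][O:4][S@:6](=O)[CH2:1]1`

The bonds that change are C1-S6, C8-O4, C1-C9, C3-C8, O4-S6 and C9-C3, all labelled in this reaction: `CC(=O)[C:9]1=[CH:3][CH2:8][O:4][S@:6](=O)[CH2:1]1>>CC(=O)[C:9]([CH:3]=[CH2:8])=[CH2:1].O=[S:6]=[O:4]`. As drawn, from left to right, this step is a retro-hetero-Diels-Alder loss of sulfur dioxide from a sultine to a diene. The sultine `CC(=O)[C:9]1=[CH:3][CH2:8][O:4][S@:6](=O)[CH2:1]1` is a six-membered ring built from C1, C9, C3, C8, O4 and S6. Its one carbon-carbon double bond lies between C9 and C3. C9 carries the acetyl group, which stands outside the ring, and C3 carries a single hydrogen. C1 is a methylene carbon joining C9 to S6, and C8 is a methylene carbon joining C3 to O4. S6 is a stereocentre as drawn: it holds C1, the ring oxygen O4 and a second oxygen outside the ring, double-bonded to sulfur. The sulfur unit is therefore tied into the ring at two points, directly to carbon at C1 and through oxygen at C8. Two bonds break: C1-S6 and C8-O4. The ring opens into two molecules, and the four carbons C1, C9, C3 and C8 stay in one chain. C1-C9 rises to a double bond, C3-C8 rises to a double bond, and C9-C3 drops to a single bond. O4-S6 rises to a double bond. The products are the diene `[CH2:8]=[CH:3][C:9](=[CH2:1])C(C)=O`, with C1 and C8 as its methylene ends and the acetyl group on the inner carbon C9, and sulfur dioxide `O=[S:6]=[O:4]`, whose sulfur S6 now bears two doubly bonded oxygens and no carbon. The stereocentre at S6 is gone. Geometries from B3LYP-D3(BJ)/def2-SVP; on them electronic energies in the gas phase, barriers from the reactant at its lowest located minimum. This step's barrier reads 28.6 kcal/mol at M06-2X/def2-TZVP and 27.9 kcal/mol at ωB97M-V/def2-TZVP, a move by -0.7 kcal/mol. For that change the class's median is -0.1 kcal/mol over 78 steps computed alike; eight of ten lie between -0.9 kcal/mol and +0.5 kcal/mol; this step lies inside that span. Between M06-2X/def2-TZVP and ωB97M-V/def2-TZVP the class's median move is small, -0.1 kcal/mol: on a next step of this class computed alike it is the allowance that counts: 0.8 kcal/mol around the barrier at M06-2X/def2-TZVP with the median added, as in eight of ten or more of these steps. Held against this step: the sum, 28.5 kcal/mol, lies 0.6 kcal/mol from the barrier at ωB97M-V/def2-TZVP, 27.9 kcal/mol: inside the allowance.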